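Bonds to make, read from `CC(C)/[CH:9]=[S+:3]/[O-:2].CS(=O)(=O)[C:4](C)=[CH2:7]>>CC(C)[C@H:9]1[S:3][O:2][CH2:7][C@:4]1(C)S(C)(=O)=O`: two bonds form, C9-C4 and O2-C7. C9-S3 drops to a single bond and C4-C7 drops to a single bond. The step drawn here, read from left to right, is a 1,3-dipolar cycloaddition of a sulfine (a thiocarbonyl oxide) to an alkene. Reading the partners off the drawing: C9 carries the isopropyl group and one hydrogen, S3 has the formal plus charge, O2 the formal minus charge. On the alkene, C4 carries a methyl group and the methylsulfonyl group, and C7 is the methylene end. The drawn product has both formal charges gone and a five-membered ring running C9, S3, O2, C7, C4. At the saddle point the five reacting atoms form a ring, and its shape is exo, reference group methylsulfonyl.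

The saddle point and the minima on both sides were optimised at B3LYP-D3(BJ)/def2-SVP in gas phase; every other level here is a single point on those structures. Open questions for later me: how high is the barrier at the optimisation level, what does the complex of the partners do to that count, and what do the other two levels give?

One convention for these notes: unless something else is named, an energy here is an electronic energy at B3LYP-D3(BJ)/def2-SVP in the gas phase, and a barrier is counted from the separated molecules. The optimisation level has a barrier of 1.1 kcal/mol in electronic energy above the separated molecules at B3LYP-D3(BJ)/def2-SVP in the gas phase for this step. The calculation also locates a complex of the two partners, and the path from it has a barrier of 15.4 kcal/mol in electronic energy above the complex of the two partners at B3LYP-D3(BJ)/def2-SVP in the gas phase. Counted from the complex of the two partners the barrier in electronic energy at B3LYP-D3(BJ)/def2-SVP in the gas phase is 14.3 kcal/mol higher than counted from the separated molecules. Keep basis-set superposition in mind: with a double-zeta basis, partners that sit close use each other's basis functions, so the complex and the saddle point both come out a few kcal/mol too low relative to the separated molecules.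

Now the other levels, one at a time, starting with the one that keeps the name of the functional and changes the basis set. Its single point gives a barrier of 14.1 kcal/mol in electronic energy above the separated molecules at B3LYP-D3(BJ)/def2-TZVP//B3LYP-D3(BJ)/def2-SVP in the gas phase. The remaining level, with its own functional and basis set, gives a barrier of 12.4 kcal/mol in electronic energy above the separated molecules at ωB97X-D/6-311+G(d,p)//B3LYP-D3(BJ)/def2-SVP in the gas phase.

Now the reaction energies, taken in that same order. The optimisation level has a reaction energy of -47.8 kcal/mol in electronic energy between the separate, relaxed molecules of the two sides at B3LYP-D3(BJ)/def2-SVP in the gas phase. The next single point gives a reaction energy of -25.1 kcal/mol in electronic energy between the separate, relaxed molecules of the two sides at B3LYP-D3(BJ)/def2-TZVP//B3LYP-D3(BJ)/def2-SVP in the gas phase. The last one gives a reaction energy of -42.3 kcal/mol in electronic energy between the separate, relaxed molecules of the two sides at ωB97X-D/6-311+G(d,p)//B3LYP-D3(BJ)/def2-SVP in the gas phase.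

How far does each single-point barrier stand from the value at the optimisation level? Going from B3LYP-D3(BJ)/def2-SVP to B3LYP-D3(BJ)/def2-TZVP//B3LYP-D3(BJ)/def2-SVP, in electronic energy in the gas phase, raises the barrier, counted from the separated molecules, by 13.0 kcal/mol. Going from B3LYP-D3(BJ)/def2-SVP to ωB97X-D/6-311+G(d,p)//B3LYP-D3(BJ)/def2-SVP, in electronic energy in the gas phase, raises the barrier, counted from the separated molecules, by 11.2 kcal/mol. Outside that comparison, ωB97M-V/def2-TZVP, which benchmarks usually find more accurate, gives this step a barrier of 15.7 kcal/mol above the separated molecules and a reaction energy of -34.4 kcal/mol on the same geometries.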